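Four bonds are at stake in `[BH3-:6][NH3+:7].N#Cc1ccc([C:9](C2CC2)=[O:1])cc1>>[BH2:6][NH2:7].N#Cc1ccc([C@@H:9](C2CC2)[OH:1])cc1`: H7-O1 and H6-C9 form, H7-N7 and B6-H6 break. The step drawn here, read from left to right, is a transfer of two hydrogens from an amine borane to a carbonyl group. Take nothing on trust beyond the drawing. On the left, H6 stands on B6 and H7 stands on N7, and B6 and N7 are joined to each other, with a formal minus charge on B6 and a formal plus charge on N7. C9 is the carbonyl carbon and O1 is the carbonyl oxygen. That carbonyl group bears a three-membered carbon ring and a benzene ring, and the benzene ring has a cyano group at the position opposite the carbonyl group. On the right, the former H6 stands on C9 and the former H7 stands on O1, and C9-O1 drops to a single bond. B6 and N7 stay joined in both drawings. Two hydrogens have to travel, then: H6 from B6 to C9, and H7 from N7 to O1.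

The drawing fixes the atoms and stops there. It gives no height, no place for the transition state and no sequence for the four bonds. Each of these has to be asked of the calculation, one at a time, and only its answer counts. What follows is electronic energy at B3LYP-D3(BJ)/def2-SVP in the gas phase wherever nothing else is named, with each barrier counted from the complex of the two partners. The bond orders are of Wiberg's kind, in the IAO basis.

How far does H6 stand from C9, and H7 from O1? At 26% of the stretch of the path in which the bonds change the electronic energy at B3LYP-D3(BJ)/def2-SVP in the gas phase is 11.1 kcal/mol above the complex of the two partners, with H7-O1 at 1.53 Å (bond order 0.16), H6-C9 at 1.69 Å (0.17), H7-N7 at 1.06 Å (0.73), B6-H6 at 1.25 Å (0.76).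

Where, then, does the transition state lie? The transition state comes at 39% of the stretch of the path in which the bonds change, and judged by how far the bond changes have come, the transition state is early.

How high is that saddle point? The calculation gives a barrier in electronic energy above the complex of the two partners at B3LYP-D3(BJ)/def2-SVP in the gas phase that comes to 13.8 kcal/mol. Beside it stands a barrier in electronic energy above the complex of the two partners at ωB97M-V/def2-TZVP//B3LYP-D3(BJ)/def2-SVP in the gas phase that comes to 17.2 kcal/mol.

Does H7 leave N7 and join O1 in one movement, or one after the other? Along the path H7-O1 and H7-N7 change together, and at the transition state, H7-O1 and H7-N7 are about equally far along.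

And H6, on its way from B6 to C9: how do its two bonds stand against each other at the saddle point? B6-H6 and H6-C9 are about equally far along at the transition state.

How do the bonds of H6 and H7 compare there? At the transition state, H7-N7 is less advanced than B6-H6, and at the transition state, H7-O1 is less advanced than B6-H6.

What remains of H7-N7 and B6-H6 further along the path? At 96% of the stretch of the path in which the bonds change the electronic energy at B3LYP-D3(BJ)/def2-SVP in the gas phase is 4.7 kcal/mol below the complex of the two partners, with H7-O1 at 0.98 Å (bond order 0.80), H6-C9 at 1.11 Å (0.85), H7-N7 at 1.95 Å (0.08), B6-H6 at 1.90 Å (0.07). The point at 96% of that stretch is not the path's end: its energy stands 5.9 kcal/mol above the minimum at the product end of the path. The step has a reaction energy in electronic energy between the minima at the two ends of the path at B3LYP-D3(BJ)/def2-SVP in the gas phase that comes to -10.6 kcal/mol.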